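`[Rh+2:2]<-1<-2<-3<-4(<-[n:4]5ccccc5-c5nnn([cH:6]5)[C@@H]5CCCCc6ccccc56)(<-[c]5(C)[c]1(C)[c-]2(C)[c]3([c]45C)C)[O:3]C(C(C)(C)C)=[O:5]`

On both sides of this step the pyridine ring, the triazole ring with the benzosuberyl group on its nitrogen, and the tert-butyl group keep their places, and both N4 and O3 stay on Rh2. The step, drawn in full, reads `[Rh+2:2]<-1<-2<-3<-4(<-[n:4]5ccccc5-c5nnn([cH:6]5)[C@@H]5CCCCc6ccccc56)(<-[c]5(C)[c]1(C)[c-]2(C)[c]3([c]45C)C)[O:3]C(C(C)(C)C)=[O:5]>>[Rh+2:2]<-1<-2<-3<-45(<-[O:3]=C([OH:5])C(C)(C)C)(<-[n:4]6ccccc6-c6[c:6]5n(nn6)[C@@H]5CCCCc6c5cccc6)<-[c-]5([c]4([c]3(C)[c]2(C)[c]51C)C)C`

The energies and geometries were produced by OrbMol v2, which is a neural network potential. Arrows mark atoms through which ligands lend electrons to the metal, and neighbouring carbons with arrows are held side-on as one unit. At the start Rh2 carries pentamethylcyclopentadienyl and pivalate. At the start C6 is within reach of Rh2, a contact that is not drawn. The step is a metalation of an aromatic carbon by rhodium, with the proton passed to a bound carboxylate. By the drawing, Rh2-C6 and H6-O5 form, and C6-H6 breaks. This is one step of the cycle, from a complex taken as already formed. The start is the form with one arm of the carboxylate free, and the cost of reaching it from the chelate is left out. The whole holds one positive charge in all, and no counterion was included. In the product form the pivalate has become pivalic acid, held through O3, and a chelate ring runs through Rh2, N4 and C6.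

The forecaster worked from the kind of step, the drawing and a short note on the start, and had no number. It took the substrate as pre-organised, with the pyridine nitrogen N4 already on the rhodium, C6 against Rh2, and the free oxygen O5 of the pivalate turned toward H6. It weighed the electron-rich ring on the metal, which crowded the centre yet stabilised its cationic charge, and it judged the pivalate a fairly strong base, ready to take H6. The triazole carbon-hydrogen bond, next to ring nitrogens, looked polarised and acidic to it, and the benzosuberyl group, pointing away from the forming bond, looked likely to add only some pressure. With little reorganisation needed, it called the barrier low, the cost lying in bringing the chelate into plane and stretching C6-H6. It called the step mildly downhill, the strong rhodium bond to the electron-poor azolyl carbon being offset in part by the weaker hold of the neutral acid through O3. It placed the saddle point fairly advanced in rhodium-carbon bonding, with C6-H6 stretched moderately and the proton still nearer carbon than oxygen.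

What does the step cost? OrbMol v2 approximates ωB97M-V/def2-TZVPD, and a small network trained at this level on similar steps corrected the electronic energies. Zero-point energy is left out of the electronic energies, while a hydrogen moves in this step. Counting starts at the starting minimum, in gas-phase electronic energy. The path takes a climb of 10.1 kcal/mol to the saddle point. The barrier belongs to one starting conformer. On the barrier the forecaster offered 11.0 kcal/mol, which is 0.9 kcal/mol too high. Counted from the start, the final form is 3.8 kcal/mol lower. The path back takes a return barrier of 13.9 kcal/mol. The guess for end minus start, -4.0 kcal/mol, ended up 0.2 kcal/mol too low.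

How far has the metal reached toward C6? At the transition state Rh2-C6 is 2.31 Å; it is 2.64 Å in the reactant form and 2.04 Å in the product form. On Rh2-C6 at the transition state the forecaster said 2.18 Å, which is 0.13 Å too short. Where does H6 stand on its passage from C6 to O5? C6-H6 is 1.08 Å in the reactant form and 1.36 Å at the transition state. The guess for C6-H6 in the transition state, 1.32 Å, came out 0.04 Å too short. H6-O5 goes from 1.26 Å at the saddle to 0.98 Å in the product form. The guess that the proton would still be nearer carbon than oxygen at the saddle did not hold. What do the two contacts that stay on the metal do? Rh2-N4 reads 2.13 Å at the saddle, against 2.10 Å in the reactant form and 2.15 Å in the product form. In the reactant form Rh2-O3 is 2.05 Å, at the transition state 2.08 Å, in the product form 2.17 Å. How does the new chelate ring sit at the metal? The angle N4-Rh2-C6 moves from 76° at the transition state to 77° in the product form. The angle O3-Rh2-C6 is 96° in the transition structure.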